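`[CH:7]#[N+:9][NH-:5].c1coc([C:2]#[CH:1])n1>>c1coc(-[c:2]2[cH:7][n:9][nH:5][cH:1]2)n1`

`[CH:7]#[N+:9][NH-:5].Fc1cc(F)cc([C:2]#[CH:1])c1>>Fc1cc(F)cc(-[c:2]2[cH:7][n:9][nH:5][cH:1]2)c1`

Read from left to right, both reactions drawn here are of one class: each is a 1,3-dipolar cycloaddition of a nitrile imine to an alkyne.

The single change between the two structures is the group on C2 of the alkyne: an oxazole ring, joined through its carbon between oxygen and nitrogen, in the oxazol-2-yl member, and a benzene ring with fluorine on both meta positions in the 3,5-difluorophenyl member. Everything else is shared. In the nitrile imine, C7 carries one hydrogen and a triple bond to N9, N9 carries the formal positive charge, and N5, bonded to N9, carries one hydrogen and the formal negative charge. The alkyne is terminal: C1 carries a hydrogen and a triple bond to C2. In both reactions two bonds form, C7-C2 and N5-C1, and no bond breaks as drawn; the atoms of C7-N9, C2-C1 and N9-N5 stay bonded to each other. The five atoms C2, C7, N9, N5 and C1 close into a ring. C2 is an atom that gains a bond, and the changed group sits directly on it. Each product is a pyrazole in which C7, N5 and C1 keep their hydrogens and C2, between C7 and C1, holds the group. The oxazol-2-yl member gives a pyrazole joined to an oxazole ring, the 3,5-difluorophenyl member a pyrazole joined to the fluorinated benzene ring.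

Both members' barriers are counted from the separated molecules; both media use one set of geometries, optimised in the gas phase; every barrier below is an electronic energy at B3LYP-D3(BJ)/def2-SVP; which barrier is the lower is said only for gaps over 1.0 kcal/mol.

In the gas phase one finds a barrier of 2.4 kcal/mol for the oxazol-2-yl member and of 6.5 kcal/mol for the 3,5-difluorophenyl member; the oxazol-2-yl member's is the lower by 4.1 kcal/mol.

In a conductor-like polarizable continuum model of acetonitrile the barrier is 5.6 kcal/mol for the oxazol-2-yl member and 8.7 kcal/mol for the 3,5-difluorophenyl member, a gap of 3.1 kcal/mol with the oxazol-2-yl member as the lower.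

Set against the gas phase, the conductor-like model of acetonitrile moves the oxazol-2-yl member's barrier by +3.2 kcal/mol and the 3,5-difluorophenyl member's by +2.2 kcal/mol; the gap between the two, counted as the 3,5-difluorophenyl member's barrier less the oxazol-2-yl member's, changes from +4.1 kcal/mol to +3.1 kcal/mol, by 1.0 kcal/mol.

Over 83 counted pairs, made of 97 reactions of this class, by size, the median move is 2.0 kcal/mol for a barrier and 0.3 kcal/mol for a gap, and eight gaps of ten move by 0.8 kcal/mol or less; 36 of the pairs have a gap that is called in the gas phase: in the conductor-like model of acetonitrile the order is kept in 30 of these, turned round in none and too close to call in 6; the class's count takes in this pair too.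

With a further pair of the class in view, take the gap in the gas phase as the estimate of the gap in the conductor-like model of acetonitrile, usually to within 0.8 kcal/mol; a barrier by itself moves by 2.0 kcal/mol in the median, at least twice as far as a gap (0.3 kcal/mol); how true the continuum model is lies outside these numbers.

The gap of this pair moves by 1.0 kcal/mol, which lies beyond the 0.8 kcal/mol that covers eight cases of ten; the pair's order holds: the oxazol-2-yl member has the lower barrier in the gas phase and in the conductor-like model of acetonitrile.

How often such an estimate holds was counted on some computed cases of the class; for further cases it may hold less often.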